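`C[C:1]1(C)[CH:4]=[CH:9][CH:3]=[C:5](c2ccc(Cl)cc2)[S:6]1`

Two methyl groups sit on C1 and a 4-chlorophenyl group sits on C5 in `C[C:1]1(C)[CH:4]=[CH:9][CH:3]=[C:5](c2ccc(Cl)cc2)[S:6]1`, and S6 stands between these two carbons. In `CCO[C:5]1=[CH:3][CH:9]=[CH:4][C:1](C)(C)[S:6]1` the ring atoms and the two methyl groups stay as they were, and an ethoxy group sits on C5.

The step as drawn for the 4-chlorophenyl member is `C[C:1]1(C)[CH:4]=[CH:9][CH:3]=[C:5](c2ccc(Cl)cc2)[S:6]1>>C[C:1](C)=[CH:4]/[CH:9]=[CH:3]\[C:5](c1ccc(Cl)cc1)=[S:6]`. S6-C1 breaks and the ring opens to a chain. S6-C5 rises to a double bond, C1-C4 and C9-C3 rise to double bonds, and C4-C9 and C3-C5 drop to single bonds. The group that varies sits on C5, next to S6 and one atom away from the breaking bond.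

What should a change at that position do? The forecaster reasoned that the breaking bond would be polarized, with partial negative character on sulfur and partial positive character on C1. It reasoned that the two methyl groups would help both members equally at C1. Any difference should then lie at the sulfur end. The forecaster expected the ethoxy oxygen to donate its lone pair into the forming carbon-sulfur double bond. That donation should stabilize the transition state and the open product strongly. The 4-chlorophenyl group was thought to offer only conjugation with a mildly electron-poor ring. The forecaster concluded that the ethoxy member would have the lower barrier and would lie below the other by a definite gap.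

What follows is electronic energy at ωB97M-V/def2-TZVP on geometries from B3LYP-D3(BJ)/def2-SVP in the gas phase wherever nothing else is named, with each barrier counted from the reactant at its lowest located minimum. The blind forecast that the ethoxy member would have the lower barrier holds: the barrier in electronic energy above the reactant at its lowest located minimum at ωB97M-V/def2-TZVP//B3LYP-D3(BJ)/def2-SVP in the gas phase for the ethoxy member, 25.4 kcal/mol, is lower than that for the 4-chlorophenyl member, 32.4 kcal/mol. As for the size of the gap, the blind forecast of 3.0 kcal/mol for the gap by which the ethoxy member would lie below the other, both barriers taken in electronic energy above the reactant at its lowest located minimum at ωB97M-V/def2-TZVP//B3LYP-D3(BJ)/def2-SVP in the gas phase, came out 4.0 kcal/mol too small.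

What does the change on C5 do to the barrier? The barrier in electronic energy above the reactant at its lowest located minimum at ωB97M-V/def2-TZVP//B3LYP-D3(BJ)/def2-SVP in the gas phase of the 4-chlorophenyl member lies 7.0 kcal/mol above that of the ethoxy member. The geometries come with energies of their own. The barrier in electronic energy above the reactant at its lowest located minimum at B3LYP-D3(BJ)/def2-SVP in the gas phase for the 4-chlorophenyl member, 24.6 kcal/mol, is higher than that for the ethoxy member, 16.4 kcal/mol.

Next comes the transition state of each member. The bond to take up is S6-C1, joined through S6 to the carbon that carries the changed group. The bond orders are of Wiberg's kind, in the IAO basis, at B3LYP-D3(BJ)/def2-SVP. The share of its change in bond order that S6-C1 has made at the transition state of the 4-chlorophenyl member, 75%, is larger than that at the transition state of the ethoxy member, 60%. Along the path, the transition state is late in both members.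

Where does each member end up once the chain has relaxed? The reaction energy in electronic energy between the separate, relaxed molecules of the two sides at ωB97M-V/def2-TZVP//B3LYP-D3(BJ)/def2-SVP in the gas phase for the 4-chlorophenyl member, 19.0 kcal/mol, is higher than that for the ethoxy member, 5.5 kcal/mol.

In this pair, how does the barrier go with the share of its change in bond order that S6-C1 has made at the transition state?

In this pair the lower barrier in electronic energy above the reactant at its lowest located minimum at ωB97M-V/def2-TZVP//B3LYP-D3(BJ)/def2-SVP in the gas phase goes with the smaller share of its change in bond order that S6-C1 has made at the transition state.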